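Start with what sits at the reacting atoms in `Br[C:7]#[N+:5][O-:4].CCN(C)[C:8]#[N:2]>>CCN(C)[c:8]1[o:4][n:5][c:7](Br)[n:2]1`: a bromine on C7, and on C8 a nitrogen that carries one ethyl and one methyl group. The step drawn here, read from left to right, is a 1,3-dipolar cycloaddition of a nitrile oxide to a nitrile. On the left stand two separate molecules. One is `[O-:4][N+:5]#[C:7]Br`, a chain of bromine, C7, N5 and O4, with a triple bond between C7 and N5, a formal plus charge on N5 and a formal minus charge on O4. The other, `CCN(C)[C:8]#[N:2]`, is a cyanamide, with a triple bond between C8 and N2 at the end of the molecule. On the right stands a single molecule, `CCN(C)[c:8]1[n:2][c:7](Br)[n:5][o:4]1`, an oxadiazole: a five-membered ring with no formal charges. Two bonds form to make that ring: C7-N2 is new, joining the carbon of the nitrile oxide to the nitrile nitrogen, and O4-C8 is new, joining the oxygen to the nitrile carbon. Neither triple bond remains, and C7-N5 and N2-C8 are now ring bonds. In the ring, O4 sits between N5 and C8, and N2 sits between C7 and C8, with the bromine on C7 and the ethyl and methyl nitrogen on C8. All energies are electronic energies in the gas phase; each reaction energy is taken between the separate, relaxed molecules of the two sides; the two levels differ in how the energy is computed, not in the structures: the geometries are those of B3LYP-D3(BJ)/def2-SVP. This step's reaction energy reads -70.6 kcal/mol at B3LYP-D3(BJ)/def2-SVP and -75.9 kcal/mol at ωB97M-V/def2-TZVP; that is a shift of -5.3 kcal/mol. Within the class, over 66 counted steps, the median shift is -4.7 kcal/mol, with eight of ten between -5.3 kcal/mol and -3.6 kcal/mol; among those counted, this step lies at the lower end of that span. For a further step in this class, take 4.7 kcal/mol off the value at B3LYP-D3(BJ)/def2-SVP, and the result estimates that step's reaction energy at ωB97M-V/def2-TZVP, with a margin of 1.1 kcal/mol, as far as that span reaches from the median; the margin tells how well the one level can stand in for the other in this class, not how accurate either is. On this step: -70.6 kcal/mol less 4.7 kcal/mol gives -75.3 kcal/mol; the calculation at ωB97M-V/def2-TZVP has -75.9 kcal/mol, a gap of 0.6 kcal/mol, inside the margin.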